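We begin at the reactant end of the path, with both molecules as drawn and every bond where the drawing puts it. Let us write the whole step on the board, so that we all read the same atoms: `O=C1CC[N+:4](=[CH2:1])[N-:7]1.Fc1c(F)c(F)c([C:9]#[CH:8])c(F)c1F>>O=C1CC[N:4]2[CH2:1][C:9](c3c(F)c(F)c(F)c(F)c3F)=[CH:8][N:7]12`.

On the left stands a five-membered ring with a carbonyl group and two methylene groups. Two nitrogen atoms sit next to each other in that ring. N4 carries the formal positive charge and a double bond to the methylene carbon C1, outside the ring. N7 carries the formal negative charge and is joined to the carbonyl carbon. The second molecule is an alkyne: C9 carries a phenyl ring with five fluorine atoms, and C8 carries the hydrogen.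

Reading across the arrow, two bonds form, C1-C9 and N7-C8. C1-N4 drops to a single bond. C9-C8 is drawn triple on the left and double on the right. C1, C9, C8, N7 and N4 close a new ring, and it shares the two nitrogen atoms with the old one.

As drawn, from left to right, this step is a 1,3-dipolar cycloaddition of an azomethine imine to an alkyne.

Two conventions go in the corner of the board. Unless something else is named, barriers are counted from the complex of the two partners and given in electronic energy, in the gas phase, at B3LYP-D3(BJ)/def2-SVP. The bond orders are of Wiberg's kind, in the IAO basis.

Now we walk along the path from the reactant end, keeping our eyes on C1, C9, N7 and C8. Where does the transition state lie? The transition state is reached at 40% of the stretch of the path in which the bonds change. Staying with C1-C9 and N7-C8, the point at 40% of the stretch of the path in which the bonds change has an electronic energy at B3LYP-D3(BJ)/def2-SVP in the gas phase of 12.6 kcal/mol above the complex of the two partners, with 2.31 Å for C1-C9 (bond order 0.28), 2.09 Å for N7-C8 (0.35).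

How high is the barrier there? The calculation finds a barrier of 12.6 kcal/mol at B3LYP-D3(BJ)/def2-SVP in the gas phase, in electronic energy, above the complex of the two partners. Beside it we write a barrier of 14.8 kcal/mol at ωB97M-V/def2-TZVP//B3LYP-D3(BJ)/def2-SVP in the gas phase, in electronic energy, above the complex of the two partners.

How far have the two forming bonds come at that saddle point? Early or late is judged here by the bond orders: on average the two forming bonds have come 29% of their way at the transition state (early under 40%, late over 60%), which makes it early; the place on the way, in per cent of the stretch, is a second measure. And which of the two has come further? N7-C8 and C1-C9 are about equally far along at the transition state.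

Do C1-C9 and N7-C8 change as a pair, or one and then the other? Along the path C1-C9 and N7-C8 change together. Along the path the bonds change in one stage. Where does each of them stand at the middle of its own change? C1-C9 reaches half of its change at 54% of the stretch of the path in which the bonds change, and N7-C8 reaches half of its change at 55% of that stretch.

Then we go back to C1-C9 and N7-C8 once more, and the point at 98% of the stretch of the path in which the bonds change has an electronic energy at B3LYP-D3(BJ)/def2-SVP in the gas phase of 36.8 kcal/mol below the complex of the two partners, with 1.56 Å for C1-C9 (bond order 0.96), 1.45 Å for N7-C8 (1.06).

At 98% of that stretch the path is not yet at its end: the energy there lies 18.2 kcal/mol above the minimum at the product end of the path. The computed step has a reaction energy of -55.0 kcal/mol at B3LYP-D3(BJ)/def2-SVP in the gas phase, in electronic energy, between the minima at the two ends of the path.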